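For the reaction `c1c[c:9]([N:6]=[N+:4]=[N-:2])[n:7]cc1C1CCC1>>c1c[c:9]2[n:6][n:4][n:2][n:7]2cc1C1CCC1`, which bonds have to change, and how high is the barrier to that change?

N7-N2 has to be made, and it is the one new bond of the reaction. N7 is the nitrogen of the six-membered ring and N2 is the terminal nitrogen of the azide. No bond has to be broken outright: every atom of the reactant stays in the product, so the two structures are isomers. Further bonds change their order. C9-N6, the link from the ring carbon to the azide, is drawn single in the reactant and gains double-bond character. N6-N4 and N4-N2 are drawn double in the reactant and drop in order as they become part of an aromatic ring.

Now the connectivity. C9 is bonded to both N7 and N6, and the azide runs on from N6 through N4 to N2. The chain N7, C9, N6, N4, N2 has five atoms, so joining its two ends closes a five-membered ring, the tetrazole. This new ring shares C9 and N7 with the six-membered ring of the reactant, which gives a fused pair of rings. In the reactant N7 has two neighbours, C9 and a ring carbon bearing one hydrogen; in the product N2 is its third neighbour. The reactant is drawn with a formal plus charge on N4 and a formal minus charge on N2, and the product is drawn with no formal charges. The cyclobutyl group stands on the ring carbon two bonds from N7, and none of its bonds changes.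

What remains is the height of the barrier to this ring closure.

Each number in a solvent rests on single points at the gas-phase geometries, in electronic energy at B3LYP-D3(BJ)/def2-SVP, and is set against the gas phase; the barrier is counted from the minimum at the reactant end of the path; up to 0.5 kcal/mol counts as about the same.

The calculation finds a barrier of 20.3 kcal/mol in the gas phase for this ring closure.

With the conductor-like model, acetonitrile lowers the barrier by 1.5 kcal/mol; toluene lowers it by 0.8 kcal/mol.

With SMD, acetonitrile lowers the barrier by 2.3 kcal/mol; toluene lowers it by 1.4 kcal/mol.

The two continuum models part most for acetonitrile: SMD gives a barrier 0.8 kcal/mol lower than the conductor-like model.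

The charges are IAO charges.

The labelled atoms are the ring nitrogen N7, the ring carbon C9 that bears the azide, and the three azide nitrogens N6, N4 and N2; at them N7-N2 forms, C9-N6 gains double-bond character and N6-N4 and N4-N2 drop in order.

The labelled atoms bear 0.37 e less charge, whatever its sign, at the transition state than at the reactant end of the path.

Take 100 steps computed alike whose labelled atoms bear over 0.10 e less charge, signs aside, at the transition state: acetonitrile in the conductor-like model lowers the barrier in 31 of them, leaves it about the same in 36 and raises it in 33; this step is among the 31 with the lower barrier; in SMD acetonitrile lowers this step's barrier.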